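Start with what is drawn on the left, `C/[N:6]=[CH:3]/[CH:8]=[C:4](/[N+](=O)[O-])[CH3:7]`. C4 carries two groups, the nitro group and the methyl group C7. At the far end of the chain stands N6, which bears a methyl group of its own and is joined to C3 by a double bond. C3 and C8 link the two ends, and each of them bears one hydrogen. Now put both sides next to each other: `C/[N:6]=[CH:3]/[CH:8]=[C:4](/[N+](=O)[O-])[CH3:7]>>C[NH:6]/[CH:3]=[CH:8]\[C:4]([N+](=O)[O-])=[CH2:7]`. What changes? H7-C7 breaks and H7-N6 forms. C3-N6 drops to a single bond and C8-C3 rises to a double bond. C4-C8 drops to a single bond and C7-C4 rises to a double bond. The step drawn here, read from left to right, is a [1,5] sigmatropic shift of hydrogen from a methyl group, cis to the imine carbon and facing the lone pair of nitrogen, to the nitrogen of a 1-azadiene, giving a dienamine.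

What should you expect from the structures alone? The forecaster reasoned that the nitro group would polarize the chain and make the hydrogens on C7 acidic. It thought that the imine lone pair would accept the proton readily. The forecaster pictured the saddle point as a proton transfer across a delocalized anion. Heteroatom participation and that polarization should lower the barrier considerably. The product was expected to be a conjugated dienamine whose amino nitrogen, the forecaster mistakenly thought, would donate through two double bonds into the nitro group; in fact that donation reaches C8 and C7, not the cross-conjugated nitro group on C4. On the forecaster's premise, that supposed delocalization should make the step clearly downhill.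

So to the energies: what follows is electronic energy at ωB97M-V/def2-TZVP on geometries from B3LYP-D3(BJ)/def2-SVP in the gas phase, with each barrier counted from the reactant at its lowest located minimum, wherever nothing else is named. How high is the saddle point? You get a barrier that comes to 31.0 kcal/mol above the reactant at its lowest located minimum, in electronic energy at ωB97M-V/def2-TZVP//B3LYP-D3(BJ)/def2-SVP in the gas phase. The blind forecast of 30.0 kcal/mol for the barrier in electronic energy above the reactant at its lowest located minimum at ωB97M-V/def2-TZVP//B3LYP-D3(BJ)/def2-SVP in the gas phase came out 1.0 kcal/mol too low, which counts as a hit.

That is bare electronic energy, so what do the other kinds say? Zero-point energy is the vibrational energy that a molecule keeps even at absolute zero. With that term you arrive at a barrier that comes to 28.3 kcal/mol above the reactant at its lowest located minimum, in electronic energy with zero-point energy at ωB97M-V/def2-TZVP//B3LYP-D3(BJ)/def2-SVP in the gas phase. Enthalpy comes next, and there you find a barrier that comes to 27.7 kcal/mol above the reactant at its lowest located minimum, in enthalpy at ωB97M-V/def2-TZVP//B3LYP-D3(BJ)/def2-SVP in the gas phase. For free energy the calculation has a barrier that comes to 28.9 kcal/mol above the reactant at its lowest located minimum, in free energy (harmonic, 1 atm) at ωB97M-V/def2-TZVP//B3LYP-D3(BJ)/def2-SVP in the gas phase. What about the low modes? Their treatment gives a barrier that comes to 29.0 kcal/mol above the reactant at its lowest located minimum, in free energy (low modes after Grimme, 1 atm) at ωB97M-V/def2-TZVP//B3LYP-D3(BJ)/def2-SVP in the gas phase. And the standard state? Here you have a barrier that comes to 28.9 kcal/mol above the reactant at its lowest located minimum, in free energy (harmonic, 1 M) at ωB97M-V/def2-TZVP//B3LYP-D3(BJ)/def2-SVP in the gas phase, and beside it a barrier that comes to 29.0 kcal/mol above the reactant at its lowest located minimum, in free energy (low modes after Grimme, 1 M) at ωB97M-V/def2-TZVP//B3LYP-D3(BJ)/def2-SVP in the gas phase.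

From where do you count? Every barrier so far has the same zero. Start the count at the other zero and you read a barrier that comes to 29.7 kcal/mol above the minimum at the reactant end of the path, in electronic energy at ωB97M-V/def2-TZVP//B3LYP-D3(BJ)/def2-SVP in the gas phase.

Where does the step lead? The calculation reaches a reaction energy that comes to 6.3 kcal/mol between the reactant and the product, each at its lowest located minimum, in electronic energy at ωB97M-V/def2-TZVP//B3LYP-D3(BJ)/def2-SVP in the gas phase. The blind forecast of -6.0 kcal/mol for the reaction energy in electronic energy between the reactant and the product, each at its lowest located minimum at ωB97M-V/def2-TZVP//B3LYP-D3(BJ)/def2-SVP in the gas phase came out 12.3 kcal/mol too low. The path shows a reaction energy that comes to 3.2 kcal/mol between the minima at the two ends of the path, in electronic energy at ωB97M-V/def2-TZVP//B3LYP-D3(BJ)/def2-SVP in the gas phase. The geometry method gives a reaction energy that comes to 2.7 kcal/mol between the minima at the two ends of the path, in electronic energy at B3LYP-D3(BJ)/def2-SVP in the gas phase.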